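The forecaster could see the structures and the bonds that change, and could see no number from any calculation. The step as drawn is `CO[Si](OC)(OC)[C:2](=[CH2:4])[CH2:9][S@:7](C)=[O:8]>>CO[Si](OC)(OC)[C:2]([CH2:4][O:8][S:7]C)=[CH2:9]`. It could not see how high the climb is, how stretched the changing bonds are at the saddle point, or how far the change has gone there.

As drawn, from left to right, this step is a [2,3]-sigmatropic rearrangement of an allylic sulfoxide or selenoxide (the Mislow-Evans type).

What can a careful reader take from the drawing alone? C2 carries the trimethoxysilyl group and a double bond to C4. C9 links C2 to S7, and S7 bears a methyl group and O8. C4-O8 forms and C9-S7 breaks in the same step. C4-C2 drops to a single bond, C2-C9 rises to a double bond, and S7-O8 drops to a single bond.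

Beyond the drawing, everything is expectation. The forecaster pictured a cyclic transition state of five atoms in which making and breaking would run together. The forecaster reasoned that no charged intermediate would appear, so the barrier should be moderate. The silyl group on C2 was thought to give a small lowering against an unsubstituted allyl sulfoxide, with no change in kind. The forecaster assumed that the product would be less stable than the reactant, which should push the transition state slightly toward the product. Both partial bonds should still be well extended, and the structure should stay fairly balanced. The forecaster concluded that C9-S7 would end up a little longer than C4-O8 at the transition state. It concluded too that the transition state would be central.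

Three things have to be known before any of this can be judged: the height of the climb, the two partial bonds, and how far the change has gone. The ground rules come before the height. Here the level is ωB97M-V/def2-TZVP//B3LYP-D3(BJ)/def2-SVP in the gas phase, energies are told in free energy (harmonic, 1 atm) and a barrier is measured from the reactant at its lowest located minimum, save where something else is named. How many stages lie between the two ends? The path has a single stage.

How high, then, is that one climb? The calculation arrives at a 24.5 kcal/mol barrier at ωB97M-V/def2-TZVP//B3LYP-D3(BJ)/def2-SVP in the gas phase, in free energy (harmonic, 1 atm), above the reactant at its lowest located minimum. The blind forecast of 24.0 kcal/mol for the barrier in free energy (harmonic, 1 atm) above the reactant at its lowest located minimum at ωB97M-V/def2-TZVP//B3LYP-D3(BJ)/def2-SVP in the gas phase proved 0.5 kcal/mol too low, which counts as a hit. And what separates the two ends of the path in energy? For them the computed value is a 0.0 kcal/mol reaction energy at ωB97M-V/def2-TZVP//B3LYP-D3(BJ)/def2-SVP in the gas phase, in free energy (harmonic, 1 atm), between the reactant and the product, each at its lowest located minimum.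

Now the partial bonds, each of which needs a yardstick before its length means anything. On the oxygen side, the finished bond has a C4-O8 distance of 1.43 Å at the product end of the path, and the saddle point has a C4-O8 distance of 2.02 Å at the transition state. The forecast of 2.05 Å for C4-O8 proved 0.03 Å too long, which counts as a hit. On the sulfur side, the optimised structures have a C9-S7 distance of 1.90 Å at the reactant end of the path, and the saddle point has a C9-S7 distance of 2.47 Å at the transition state. The forecast of 2.35 Å for C9-S7 proved 0.12 Å too short, which counts as a hit.

Distances alone leave one question open, and it takes a second measure. By bond order is meant the Wiberg bond order in the IAO basis, by charge the IAO charge, at B3LYP-D3(BJ)/def2-SVP. What does the saddle point hold in each changing bond? For the two partial bonds it has a bond order of 0.40 for C4-O8 at the transition state and a bond order of 0.37 for C9-S7. Around the rest of the ring stand a bond order of 1.44 for C2-C9, a bond order of 1.42 for C4-C2 and a bond order of 1.14 for S7-O8.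

Has charge moved on the sulfur and the oxygen? S7 goes with 1.01 e on S7 at the reactant end of the path, set against 0.66 e on S7 at the transition state. O8 goes with -0.87 e on O8 at the reactant end of the path, set against -0.68 e on O8 at the transition state.

How far has each bond come? C4-O8 has covered 41% of the way to its product bond order, and C9-S7 has covered 53% of the way to its product bond order. The two forming and breaking bonds have made 47% of their change in bond order on average. On the place of the saddle point along the path, the blind forecast that the transition state would be central holds: the saddle point is central.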